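A: We stand at the reactant end of the path, with every bond still as drawn: `F[Si:3](F)(F)[CH2:8]/[CH:2]=[CH:7]/c1ccncc1`. Si3 carries three fluorines and is bonded to the methylene carbon C8.

B: Walk me along the chain from there.

A: C8 is bonded to C2, C2 is double-bonded to C7, and C7 carries the pyridine ring, joined through the ring carbon opposite the nitrogen.

B: And the other side of the arrow?

A: `F[Si:3](F)(F)[C@H:7](c1ccncc1)[CH:2]=[CH2:8]`. Here Si3 is bonded to C7, which also holds the pyridine ring and a hydrogen, and C2 is double-bonded to the terminal methylene carbon C8.

B: Name the step.

A: The step drawn here, read from left to right, is a 1,3-silyl shift of an allylsilane.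

B: Which bonds does that ask for?

A: Si3-C7 forms and Si3-C8 breaks. C8-C2 rises to a double bond, and C2-C7 drops to a single bond. Si3 keeps its three fluorines, and the pyridine ring is drawn alike on both sides.

B: What terms do we count in?

A: For all that comes, the level is B3LYP-D3(BJ)/def2-SVP in the gas phase, the energies are given in electronic energy and a barrier is counted from the minimum at the reactant end of the path, unless something else is named. Likewise, the bond orders are of Wiberg's kind, in the IAO basis.

B: Take Si3, between C7 and C8. What do Si3-C7 and Si3-C8 look like midway?

A: At 50% of the stretch of the path in which the bonds change, the electronic energy at B3LYP-D3(BJ)/def2-SVP in the gas phase is 46.5 kcal/mol above the minimum at the reactant end of the path, with Si3-C7 at 2.22 Å (bond order 0.30), Si3-C8 at 2.19 Å (0.33).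

B: Where does the transition state lie?

A: The transition state comes at 53% of the stretch of the path in which the bonds change.

B: How high is it?

A: In the calculation the climb is a barrier that comes to 46.6 kcal/mol in electronic energy above the minimum at the reactant end of the path at B3LYP-D3(BJ)/def2-SVP in the gas phase. Beside it stands a barrier that comes to 46.9 kcal/mol in electronic energy above the minimum at the reactant end of the path at ωB97M-V/def2-TZVP//B3LYP-D3(BJ)/def2-SVP in the gas phase.

B: Is that transition state early, central or late in its bonds?

A: At the transition state the two forming and breaking bonds stand, on average, at 52% of their change in bond order; under 40% counts as early and over 60% as late, so it is central; the per cent of the stretch measures something else, the place on the way. Along the path the bonds change in one stage.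

B: Where do Si3-C7 and Si3-C8 stand at the close of the stretch?

A: At 100% of the stretch of the path in which the bonds change, the electronic energy at B3LYP-D3(BJ)/def2-SVP in the gas phase is 25.1 kcal/mol above the minimum at the reactant end of the path, with Si3-C7 at 1.89 Å (bond order 0.75), Si3-C8 at 2.76 Å (0.06). At 100% of that stretch the path is not yet at its end: the energy there lies 19.3 kcal/mol above the minimum at the product end of the path. The calculation gives a 5.8 kcal/mol reaction energy in electronic energy between the minima at the two ends of the path at B3LYP-D3(BJ)/def2-SVP in the gas phase.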